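`C[S@:3]([CH2:8][CH:2]=[CH2:6])=[N:5]S(=O)(=O)c1cccc(C#N)c1`

A: Start at sulfur. S3 carries a methyl group, an allyl chain attached through C8, and a double bond to N5. N5 in turn carries a sulfonyl group on a cyanophenyl ring, and the far end of the allyl chain is the alkene carbon C6.

B: Then let us have the whole step as drawn.

A: The step runs `C[S@:3]([CH2:8][CH:2]=[CH2:6])=[N:5]S(=O)(=O)c1cccc(C#N)c1>>C[S:3][N:5](S(=O)(=O)c1cccc(C#N)c1)[CH2:6][CH:2]=[CH2:8]`.

B: Which bonds change?

A: C6-N5 forms and C8-S3 breaks. C2-C8 rises to a double bond and C6-C2 drops to a single bond. The step drawn here, read from left to right, is a [2,3] rearrangement of an allyl sulfilimine to an N-allyl sulfenamide.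

B: What would one expect from the structures alone?

A: The forecaster expected a single cyclic saddle and no charged or radical intermediate. It reasoned that N5 would carry substantial negative charge and act as a good nucleophile toward C6. It judged that the sulfonyl group would withdraw some of that density and still leave N5 able to reach C6. The forecaster thought the C8-S3 bond would be long and weak. Those features should keep the climb in check.

B: And the overall energy of the step?

A: The forecaster expected a clear gain from trading a weak carbon-sulfur bond and a hypervalent sulfur-nitrogen ylide bond for a strong carbon-nitrogen bond and a normal sulfur-nitrogen single bond. It reasoned that the sulfonyl group would stabilise the reactant's nitrogen and temper that gain.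

B: How high is the saddle point, then?

A: The setting, unless another is named: electronic energy, ωB97M-V/def2-TZVP//B3LYP-D3(BJ)/def2-SVP, the gas phase, with a barrier measured from the reactant at its lowest located minimum. The calculation gives a barrier of 19.4 kcal/mol above the reactant at its lowest located minimum, in electronic energy at ωB97M-V/def2-TZVP//B3LYP-D3(BJ)/def2-SVP in the gas phase. The blind forecast of 21.0 kcal/mol for the barrier in electronic energy above the reactant at its lowest located minimum at ωB97M-V/def2-TZVP//B3LYP-D3(BJ)/def2-SVP in the gas phase lies 1.6 kcal/mol over the calculated value and counts as a hit.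

B: What happens on the same geometries with other levels?

A: One set of structures, the saddle point and the minima on both sides as optimised at B3LYP-D3(BJ)/def2-SVP, gives a barrier in electronic energy above the reactant at its lowest located minimum in the gas phase of 9.4 kcal/mol at B3LYP-D3(BJ)/def2-SVP, 10.6 kcal/mol at B3LYP/6-31G(d), 12.4 kcal/mol at PBE0-D3(BJ)/def2-SVP, 16.6 kcal/mol at PBE0-D3(BJ)/def2-TZVP and 19.4 kcal/mol at ωB97M-V/def2-TZVP.

B: Now the shifts, one at a time.

A: With B3LYP-D3(BJ)/def2-SVP as the reference, B3LYP/6-31G(d)//B3LYP-D3(BJ)/def2-SVP gives a barrier, counted from the reactant at its lowest located minimum, that is 1.2 kcal/mol higher, in electronic energy in the gas phase. Next, with B3LYP-D3(BJ)/def2-SVP as the reference, PBE0-D3(BJ)/def2-SVP//B3LYP-D3(BJ)/def2-SVP gives a barrier, counted from the reactant at its lowest located minimum, that is 3.0 kcal/mol higher, in electronic energy in the gas phase. The third shift reads alike: with B3LYP-D3(BJ)/def2-SVP as the reference, PBE0-D3(BJ)/def2-TZVP//B3LYP-D3(BJ)/def2-SVP gives a barrier, counted from the reactant at its lowest located minimum, that is 7.2 kcal/mol higher, in electronic energy in the gas phase.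

B: Where does the step lead?

A: The step has a reaction energy that comes to -15.3 kcal/mol between the minima at the two ends of the path, in electronic energy at ωB97M-V/def2-TZVP//B3LYP-D3(BJ)/def2-SVP in the gas phase. The path shows a reaction energy that comes to -23.5 kcal/mol between the minima at the two ends of the path, in electronic energy at B3LYP-D3(BJ)/def2-SVP in the gas phase. The calculation also has a reaction energy that comes to -17.4 kcal/mol between the reactant and the product, each at its lowest located minimum, in electronic energy at ωB97M-V/def2-TZVP//B3LYP-D3(BJ)/def2-SVP in the gas phase. The blind forecast of -18.0 kcal/mol for the reaction energy in electronic energy between the reactant and the product, each at its lowest located minimum at ωB97M-V/def2-TZVP//B3LYP-D3(BJ)/def2-SVP in the gas phase lies 0.6 kcal/mol under the calculated value and counts as a hit.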